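Take the step as drawn: `O(c1ccc(-c2c([nH]cc(NC(c3ccc(C(F)(F)F)[c:4]c3OC[CH:9]=[CH2:8])=O)c2)=O)cc1)CC>>[nH]1c(=O)c(-c2ccc(OCC)cc2)cc(NC(=O)c2c3[c:4]([CH2:8][CH:9]CO3)c(cc2)C(F)(F)F)c1`. What sits on the reacting atoms? C4 is the radical carbon of the aryl ring, flanked by the ring carbon bearing the trifluoromethyl group and the ring carbon bearing the oxygen of the allyl ether. C8 is the terminal methylene of the allyl group. C9, its neighbour, carries the methylene joined to that oxygen. The amide group stands on the other neighbour of the oxygen-bearing ring carbon. As drawn, the step is a six-membered ring closure by an aryl radical on an allyl group.

What has to change? C8-C4 forms, C8-C9 becomes single, and in the product the radical centre is C9. No bond is drawn as breaking. Two things need to be known about the saddle point: how close must C8 and C4 come, and how much of the double bond has gone there?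

A yardstick comes before any judgement, and the optimised minima supply one: C8-C9 measuring 1.32 Å at the path's start, and C8-C9 measuring 1.49 Å at the path's product end. What of the saddle point itself? The optimised structure has C8-C4 measuring 2.35 Å in the transition structure and C8-C9 measuring 1.34 Å in the transition structure. And what length does the new bond reach in the product? The computation finds a C8-C4 distance of 1.51 Å at the product end of the path.

Geometry says nothing on cost, so energies have to be brought in. For these, numbers mean gas-phase free energy (1 atm, 298 K, Grimme's treatment of low modes), counted from the reactant-side minimum. OrbMol v2 (a neural network potential) yielded energies and coordinates. How high is the climb to that saddle point? The calculation puts it at a barrier of 6.3 kcal/mol. And where does the step finish? The balance of the whole step is a -36.4 kcal/mol reaction energy, between the minima at either end. The barrier comes from one initial conformer. The potential stands in for ωB97M-V in def2-TZVPD.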